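Start with the groups around the reacting atoms in this drawing: `FC(F)(F)O[C:2]1=[CH:8][CH2:1]O[CH2:5]1>>FC(F)(F)O[c:2]1[cH:8][cH:1]o[cH:5]1.[H][H]`. The step drawn here, read from left to right, is a loss of dihydrogen from a five-membered ring (a 1,4-elimination across the ring).

What do you find on the left? You have one molecule, a dihydrofuran: a five-membered ring with one oxygen and a double bond between C2 and C8. Which carbons react? They are C1 and C5, the two methylene carbons, and the ring oxygen stands between them. C1 carries H1 and one further hydrogen, and C5 carries H5 and one further hydrogen. What stands next to these two carbons? C1 is bonded to C8, which bears one hydrogen. C5 is bonded to C2, which bears the trifluoromethoxy group through that group's oxygen.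

And on the right? You now have two molecules: a furan with the trifluoromethoxy group on C2, and dihydrogen. Which bonds are gone? C1-H1 breaks, and C5-H5 breaks. Which bond is new? H1-H5 forms, joining the two hydrogens into the second product. Now write the furan ring with alternating single and double bonds. C8-C2 drops to a single bond, C1-C8 rises to a double bond, and C2-C5 rises to a double bond. C1 and C5 each end up with one hydrogen.

A reaction energy here is the product side's energy less the reactant side's, taken between the separate, relaxed molecules of the two sides; in this class one molecule becomes two; geometries, harmonic frequencies and energies are all computed at B3LYP-D3(BJ)/def2-SVP in the gas phase; free energies are for ideal gases at 298.15 K, each species at 1 atm. This step has an electronic reaction energy of 15.7 kcal/mol; in free energy it stands at 1.4 kcal/mol: a correction of -14.3 kcal/mol. By itself the entropy term is -8.1 kcal/mol: each of the two products has translation and rotation of its own, where the one reactant had a single share; the rest of the correction, -6.2 kcal/mol, is zero-point energy and thermal enthalpy. Leaving the class aside and counting all 8,144 computed steps in which one molecule becomes two, none larger than 24 non-hydrogen atoms, the corrections centre on a median of -15.1 kcal/mol, with four in five between -17.1 kcal/mol and -13.3 kcal/mol; for a similar step of a class not counted here: take 15.1 kcal/mol off its electronic reaction energy; margin 2.0 kcal/mol. The margin is too narrow for some kinds of splitting, though, which take off about 18 kcal/mol. For the 210 steps counted in this class alone the correction has a median of -14.7 kcal/mol and spans -15.8 kcal/mol to -14.0 kcal/mol in four cases of five; the step told here stands inside that range. Knowing the class sharpens the estimate: take 14.7 kcal/mol off the electronic reaction energy of a further step to reach the one in free energy, margin 1.1 kcal/mol, as far as that range reaches from the median; the two margins come from how far the corrections scatter; the error of the level itself is in neither. For this step the count of molecules alone leads to 0.6 kcal/mol, the calculation to 1.4 kcal/mol: a gap of 0.8 kcal/mol, inside the count's margin of 2.0 kcal/mol. The class's rule on this step: 15.7 kcal/mol less 14.7 kcal/mol gives 1.0 kcal/mol, 0.4 kcal/mol from the computed 1.4 kcal/mol, inside the class's margin of 1.1 kcal/mol; on this step the class's rule is the closer of the two.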